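In `COC(=O)[N-:7]/[N+:4](C)=[N:6]/C.c1csc([C:2]#[CH:9])c1>>COC(=O)[N:7]1[N:4](C)[N:6](C)[C:2](c2cccs2)=[CH:9]1` the bonds to make are N6-C2 and N7-C9. As drawn, from left to right, this step is a 1,3-dipolar cycloaddition of an azimine to an alkyne. On the left stands the azimine, `C/[N:6]=[N+:4](\C)[N-:7]C(=O)OC`, a chain of three nitrogens. N7 at one end carries the formal negative charge and a methoxycarbonyl group. The middle nitrogen, N4, carries the formal positive charge and a methyl group. N6 at the other end carries a methyl group of its own and is double-bonded to N4. Beside it stands the alkyne, `[CH:9]#[C:2]c1cccs1`. Its triple bond runs between C2, which carries a thiophene ring through the ring carbon next to sulfur, and C9, which carries a hydrogen. On the right stands a single molecule, `COC(=O)[N:7]1[CH:9]=[C:2](c2cccs2)[N:6](C)[N:4]1C`, built on a five-membered ring of three nitrogens and two carbons. The new bond N6-C2 joins the methyl-bearing end of the chain to the alkyne carbon with the thiophene. The new bond N7-C9 joins the end with the methoxycarbonyl group to the alkyne carbon with the hydrogen. No bond is lost outright. N6-N4 drops to a single bond, and C2-C9, triple on the left, is drawn double on the right. N7 and N4 are drawn neutral in the product. The energies are electronic, in the gas phase; both levels are run on one set of geometries, from B3LYP-D3(BJ)/def2-SVP; each reaction energy is taken between the separate, relaxed molecules of the two sides. The reaction energy of this step is -57.2 kcal/mol at B3LYP/def2-SVP, -66.1 kcal/mol at B3LYP-D3(BJ)/def2-SVP: a shift of -8.9 kcal/mol. Within the class, over 413 counted steps, the shift has a median of -8.1 kcal/mol, eight of ten from -9.8 kcal/mol to -6.8 kcal/mol; among those counted, this step lies inside that span. Given a further step of the class, the class's rule gives its reaction energy at B3LYP-D3(BJ)/def2-SVP as the one at B3LYP/def2-SVP less 8.1 kcal/mol, allowing 1.7 kcal/mol (how far the span above reaches from its median); it is the shift's spread that the margin measures: how near either level comes to the true value is another matter. This step by the rule: -57.2 kcal/mol less 8.1 kcal/mol comes to -65.3 kcal/mol, where B3LYP-D3(BJ)/def2-SVP gives -66.1 kcal/mol, 0.8 kcal/mol away, inside the margin.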